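In `Br[C:4]#[N+:3][O-:6].C=CC(=O)OC[CH:8]=[CH2:1]>>C=CC(=O)OC[C@H:8]1[C:4](Br)=[N:3][O:6][CH2:1]1` two bonds have to be made, C4-C8 and O6-C1, and the drawing shows no bond broken. All else that happens at the reacting atoms is a change of bond order.

One reactant, `[O-:6][N+:3]#[C:4]Br`, is a chain of four heavy atoms: bromine on C4, C4 triply bonded to N3, and N3 singly bonded to O6. As drawn it carries a formal positive charge on N3 and a formal negative charge on O6, and the molecule as a whole is neutral. C4 and O6 flank N3, and these two end atoms are the ones that take up new bonds.

The other reactant, `[CH2:1]=[CH:8]COC(=O)C=C`, holds two carbon-carbon double bonds. One lies next to the ester carbonyl; it carries no label and stands unchanged in the product. The other is C8-C1, at the allyl end: C8 bears one hydrogen and the methylene that leads to the ester oxygen, and C1 is a terminal methylene. C8 and C1 are neighbours, so the unit of C4, N3 and O6 can add across them, with C4 joining C8 and O6 joining C1. At the saddle point the reacting atoms form a ring of five atoms: C4, N3, O6, C1 and C8.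

The product `C=CC(=O)OC[C@@H:8]1[CH2:1][O:6][N:3]=[C:4]1Br` has a five-membered ring, running from C8 through C4, N3, O6 and C1 back to C8. Bromine stays on C4, and C4 has a double bond to N3. O6 is singly bonded to N3 and to C1, and the formal charges of the drawing are gone. C8 is a stereocentre as drawn and keeps the side chain with the ester group.

How high is the barrier to this step?

Energies are electronic, at B3LYP-D3(BJ)/def2-SVP; the barrier is counted from the complex of the two partners; each number in a solvent rests on single points at the gas-phase geometries and is set against the gas phase; 0.5 kcal/mol or less counts as about the same. For this step the calculation finds a barrier of 12.3 kcal/mol in the gas phase. In the conductor-like model acetonitrile raises the barrier by 0.5 kcal/mol and toluene raises it by 0.3 kcal/mol: both count as about the same as in the gas phase. In SMD acetonitrile raises the barrier by 0.1 kcal/mol and toluene raises it by 0.3 kcal/mol: both count as about the same as in the gas phase. Which of the two continuum models is used, the conductor-like one or SMD, moves the barrier by no more than 0.5 kcal/mol for either solvent. Charges are IAO charges. The labelled atoms are C4, N3 and O6 of the bromine-bearing reactant and C8 and C1 of the allyl end of the other: C4-C8 and O6-C1 form, C4-N3 drops to a double bond, C8-C1 drops to a single bond, and O6-N3 is drawn as a single bond on both sides of the arrow. At the transition state the labelled atoms bear 0.25 e less charge, signs aside, than at the reactant end of the path. In every 100 steps computed alike whose labelled atoms bear over 0.10 e less charge, signs aside, at the transition state, acetonitrile in the conductor-like model lowers the barrier in 31, raises it in 31 and leaves it about the same in 38: this step belongs to the 38 with about the same barrier; in SMD acetonitrile leaves this step's barrier about the same.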